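`[BH3-:1][NH3+:6].CC(C)(c1ccncc1)[CH:3]=[O:8]>>[BH2:1][NH2:6].CC(C)(c1ccncc1)[CH2:3][OH:8]`

`[BH3-:1][NH3+:6].CC(C)(c1ccccn1)[CH:3]=[O:8]>>[BH2:1][NH2:6].CC(C)(c1ccccn1)[CH2:3][OH:8]`

Taken from left to right as drawn, the one reaction is a transfer of two hydrogens from an amine borane to a carbonyl group and so is the other.

Both reactions have the amine borane `[BH3-:1][NH3+:6]` on the left-hand side and `[BH2:1][NH2:6]` on the right-hand side. Beside the amine borane stands an aldehyde, `CC(C)(c1ccncc1)[CH:3]=[O:8]` in the 4-pyridyl member and `CC(C)(c1ccccn1)[CH:3]=[O:8]` in the 2-pyridyl member; C3 is its carbonyl carbon and O8 its carbonyl oxygen. Beside the boron-nitrogen product stands the primary alcohol with the same carbon skeleton, `CC(C)(c1ccncc1)[CH2:3][OH:8]` in the 4-pyridyl member and `CC(C)(c1ccccn1)[CH2:3][OH:8]` in the 2-pyridyl member. In both reactions, the right-hand side has two bonds that the left-hand side lacks, H6-O8 and H1-C3. Two bonds are lost, H6-N6 and B1-H1. C3-O8 drops to a single bond. The one group that differs between the members is the pyridyl group, a ring with one nitrogen atom. On both sides of each reaction, the ring carbon that carries the side chain is bonded to a quaternary carbon, and this quaternary carbon is bonded to C3. The pyridyl group therefore stands not on an atom whose bonds change but on a neighbour of one. The 2-pyridyl member has the ring nitrogen bonded directly to that ring carbon; the 4-pyridyl member has it opposite that ring carbon across the ring.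

Only the level changes; the reaction energies stay electronic and in the gas phase; lower means more negative or less positive, and a lower member is named only where the two differ by more than 1.0 kcal/mol; the structures of reactants and products were optimised once, at B3LYP-D3(BJ)/def2-SVP, and both levels use them; one definition serves both members: right-hand side less left-hand side, taken between the separate, relaxed molecules of the two sides. The 4-pyridyl member's reaction energy at M06-2X/def2-TZVP amounts to -26.9 kcal/mol, the 2-pyridyl member's to -28.1 kcal/mol; the two differ by 1.2 kcal/mol, with the 2-pyridyl member the lower. At ωB97M-V/def2-TZVP the reaction energy of the 4-pyridyl member is -24.6 kcal/mol and that of the 2-pyridyl member -26.1 kcal/mol: the 2-pyridyl member is lower in reaction energy by 1.5 kcal/mol. On paper, the 2-pyridyl member's reaction forwards and the 4-pyridyl member's backwards add up to an exchange, whose energy is the 2-pyridyl member's reaction energy less the 4-pyridyl member's. The 4-pyridyl member's reaction energy shifts by +2.3 kcal/mol between M06-2X/def2-TZVP and ωB97M-V/def2-TZVP; the 2-pyridyl member's shifts by +2.0 kcal/mol; the difference between the two changes by 0.3 kcal/mol, from -1.2 kcal/mol to -1.5 kcal/mol. Within the class (271 counted pairs from 249 reactions), this change of level shifts a reaction energy by 2.3 kcal/mol and the difference within a pair by 0.1 kcal/mol, median sizes; in eight pairs out of ten the difference changes by at most 0.3 kcal/mol; ranking is possible at M06-2X/def2-TZVP for 196 pairs: at ωB97M-V/def2-TZVP the ranking comes out the same in 191, opposite in none, too close to call in 5; this pair is part of that count. For one more pair from the class, the difference at M06-2X/def2-TZVP serves as the estimate at ωB97M-V/def2-TZVP, to within 0.3 kcal/mol eight times out of ten; in 191 of the 196 ranked pairs the lower member stays the same; one reaction energy alone shifts by 2.3 kcal/mol in the median, at least double the 0.1 kcal/mol of a difference; the counts compare one setting with the other and give no verdict on either level. Carried over unchanged, this pair's difference would be off by 0.3 kcal/mol, within the 0.3 kcal/mol allowed; and the 2-pyridyl member keeps the lower reaction energy from M06-2X/def2-TZVP to ωB97M-V/def2-TZVP.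

How often such an estimate holds was counted on some computed cases of the class; for further cases it may hold less often.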